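Which bonds between labelled atoms have to be made, and which broken, in `COC(=O)C[C:9](=[O:3])[SiH3:4]>>COC(=O)C[C:9][O:3][SiH3:4]`? The step drawn here, read from left to right, is a 1,2-shift of silicon from carbon to oxygen in an acylsilane.

On the product side Si4-O3 is the new bond, and Si4-C9 is gone. C9-O3 drops to a single bond.

What is the molecule on the left? It is a methyl ester with a methylene group between the ester carbonyl carbon and C9. C9 is a second carbonyl carbon: it is double-bonded to O3, and it bears the silyl group, which is Si4 with its three hydrogens.

What is the molecule on the right? It is a carbene. C9 has two bonds, one to the methylene carbon and one to O3, and it carries no hydrogen. O3 links C9 to Si4, and the silyl group stands on this oxygen.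

Reaction energies are differences between the reactant and the product, each at its lowest located minimum; electronic energies in the gas phase are used throughout; both levels are run on one set of geometries, from B3LYP-D3(BJ)/def2-SVP. From B3LYP/def2-SVP to B3LYP-D3(BJ)/def2-SVP this step's reaction energy goes from 34.5 kcal/mol to 35.9 kcal/mol; that is a shift of +1.4 kcal/mol. In this class, with 105 steps counted, shifts run from +0.9 kcal/mol to +2.8 kcal/mol in eight cases of ten, with a median of +1.8 kcal/mol; this step, one of those counted, lies inside that span. With a further step of this class in hand, the estimate of the reaction energy at B3LYP-D3(BJ)/def2-SVP is the value at B3LYP/def2-SVP plus 1.8 kcal/mol, allowing 1.0 kcal/mol, that span's farthest reach from its median; such a margin covers the move from one level to the other and says nothing of the error left at the second. This step by the rule: 34.5 kcal/mol plus 1.8 kcal/mol comes to 36.3 kcal/mol, against 35.9 kcal/mol at B3LYP-D3(BJ)/def2-SVP, a gap of 0.4 kcal/mol, inside the margin.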